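`C[C:2]1=[CH:9][C@H:6](C)[S:4](=O)(=O)[CH2:8]1>>C[C:2](/[CH:9]=[CH:6]\C)=[CH2:8].O=[S:4]=O`

`C[C@H:6]1[CH:9]=[C:2](F)[CH2:8][S:4]1(=O)=O>>C/[CH:6]=[CH:9]\[C:2](F)=[CH2:8].O=[S:4]=O`

Each of the two reactions drawn here, read from left to right, is a cheletropic loss of sulfur dioxide from a 3-sulfolene to a diene.

What stays the same in both reactions is the ring: in the methyl member and the fluoro member alike, the reactant is a five-membered ring of C2, C9, C6, S4 and C8, with a double bond between C2 and C9 and two oxygen atoms on S4. C6 is a stereocentre and carries a methyl group in each reactant; C8 is a methylene carbon. Two bonds break, C6-S4 and C8-S4. C9-C2 drops to a single bond, while C6-C9 and C2-C8 each rise to a double bond. The one group that differs stands on C2: a methyl group in the methyl member, a fluorine atom in the fluoro member. C2 has no bond to S4; it sits next to C8, an atom that loses its bond to S4. The products are sulfur dioxide and an open-chain diene, its carbon chain running C8, C2, C9, C6.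

At 1.0 kcal/mol or less a gap counts as too close to call; the barriers are given in electronic energy, all of them at B3LYP-D3(BJ)/def2-SVP; no structure is optimised anew in the solvent model: the geometries are the gas-phase ones; the zero of both barriers is the reactant at its lowest located minimum. For the methyl member the barrier in the gas phase is 24.2 kcal/mol, for the fluoro member it is 21.6 kcal/mol; the fluoro member's is the lower by 2.6 kcal/mol. In a conductor-like polarizable continuum model of toluene, the methyl member has a barrier of 24.8 kcal/mol and the fluoro member one of 22.0 kcal/mol; between the two lies a gap of 2.8 kcal/mol, the fluoro member being the lower. Going from the gas phase to the conductor-like model of toluene, the barrier of the methyl member moves by +0.6 kcal/mol, that of the fluoro member by +0.4 kcal/mol; the gap, the fluoro member's barrier less the methyl member's, goes from -2.6 kcal/mol to -2.8 kcal/mol: a move of 0.2 kcal/mol. Over 397 counted pairs, made of 293 reactions of this class, a barrier's move has a median size of 0.6 kcal/mol, a gap's move one of 0.4 kcal/mol, and eight of ten gaps move by no more than 0.8 kcal/mol; where the gap is called in the gas phase, in 225 pairs, the order holds in the conductor-like model of toluene in 197, turns in none and is too close to call in 28; this pair is among those counted. Turning to a further pair of the class, the gap in the gas phase carries over to the conductor-like model of toluene as it is, within 0.8 kcal/mol in eight cases of ten; a single barrier moves further, though by less than twice as much: 0.6 kcal/mol in the median against 0.4 kcal/mol; what is counted is what the change of medium does to a pair's gap, not the error of the continuum model. This pair's own move of the gap, 0.2 kcal/mol, lies within the 0.8 kcal/mol that covers eight cases of ten; the fluoro member has the lower barrier in the gas phase and in the conductor-like model of toluene alike: the order holds.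

How often such an estimate holds was counted on some computed cases of the class; for further cases it may hold less often.

With the geometries unchanged, a better level, ωB97M-V/def2-TZVP, gives gas-phase barriers of 38.9 kcal/mol for the methyl member and 36.2 kcal/mol for the fluoro member.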